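Look at what sits on the three-membered ring in `C[C:8]1(O)C[C:1]1(N)[OH:3].[NH:4]=[CH2:2]>>C[C:8](O)(C[C:1](N)=[O:3])[CH2:2][NH2:4]`. The carbon C1 carries an amino group and the hydroxyl group O3-H3. Its ring neighbour C8 carries a methyl group and another hydroxyl group, and a methylene closes the ring between them. The partner, `[CH2:2]=[NH:4]`, is an imine with a methylene end at C2 and one hydrogen on N4.

Now read across the arrow. C8-C1 breaks, so the three-membered ring opens. C8-C2 forms, so the imine carbon ends up on C8. O3-H3 breaks and N4-H3 forms: the hydrogen of the hydroxyl group on C1 passes to the imine nitrogen. C1-O3 rises to a double bond and C2-N4 drops to a single bond. What comes out is the open chain `C[C:8](O)([CH2:2][NH2:4])C[C:1](N)=[O:3]`, with an amide at C1, a primary amine at C2, the methyl and hydroxyl groups still on C8, and the old ring methylene between C8 and C1.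

At the saddle point the reacting atoms C1, O3, H3, N4, C2 and C8 form a ring of six atoms. The saddle point and the minima on both sides were optimised at B3LYP-D3(BJ)/def2-SVP in the gas phase; every other level here is a single point on those geometries.

A chemist planning this ring opening wants one number, yet a barrier always belongs to a level. What does the geometry's own level give? What do the other levels give? And how far from the first does each one lie?

To keep the count straight, barriers are counted from the separated molecules; unless something else is named they are given in electronic energy, in the gas phase, at B3LYP-D3(BJ)/def2-SVP. The optimisation level itself gives a 13.5 kcal/mol barrier in electronic energy above the separated molecules at B3LYP-D3(BJ)/def2-SVP in the gas phase. With the same basis set, the first single point gives a 20.1 kcal/mol barrier in electronic energy above the separated molecules at B3LYP/def2-SVP//B3LYP-D3(BJ)/def2-SVP in the gas phase. The other basis set comes with two single points, and the first of these gives a 23.0 kcal/mol barrier in electronic energy above the separated molecules at M06-2X/def2-TZVP//B3LYP-D3(BJ)/def2-SVP in the gas phase. The last one gives a 24.2 kcal/mol barrier in electronic energy above the separated molecules at ωB97M-V/def2-TZVP//B3LYP-D3(BJ)/def2-SVP in the gas phase.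

That leaves the distance of each single point from the geometry's own level, in the same order. For the first, going from B3LYP-D3(BJ)/def2-SVP to B3LYP/def2-SVP//B3LYP-D3(BJ)/def2-SVP, in electronic energy in the gas phase, raises the barrier, counted from the separated molecules, by 6.6 kcal/mol. For the second, going from B3LYP-D3(BJ)/def2-SVP to M06-2X/def2-TZVP//B3LYP-D3(BJ)/def2-SVP, in electronic energy in the gas phase, raises the barrier, counted from the separated molecules, by 9.5 kcal/mol. And for the third, going from B3LYP-D3(BJ)/def2-SVP to ωB97M-V/def2-TZVP//B3LYP-D3(BJ)/def2-SVP, in electronic energy in the gas phase, raises the barrier, counted from the separated molecules, by 10.7 kcal/mol.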